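Which bonds have to be made and which broken, and between which labelled atoms, in `C[Si](C)(C)[N:2]=[N+:5]=[N-:9].CO[C:3]#[CH:8]>>CO[c:3]1[n:2]([Si](C)(C)C)[n:5][n:9][cH:8]1`?

The step drawn here, read from left to right, is a 1,3-dipolar cycloaddition of an azide to an alkyne.

Two bonds form, N2-C3 and N9-C8. No bond breaks.

What are the two molecules on the left? One is trimethylsilyl azide. A silicon atom with three methyl groups is bonded to N2, and the chain N2, N5, N9 is drawn with two double bonds, a formal positive charge on N5 and a formal negative charge on N9. The other is methoxyacetylene, with the triple bond C3-C8. C3 carries a methoxy group through its oxygen, and C8 carries one hydrogen.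

What stands on the right? A single molecule, built on a five-membered ring of N2, N5, N9, C8 and C3, drawn with no formal charges. N2-N5 and N5-N9, drawn double in the azide, are ring bonds here, and so is C3-C8, drawn triple in the alkyne.

Which end meets which? The nitrogen with the silicon group is bonded to the carbon with the methoxy group, and the terminal nitrogen, which has no substituent, to the carbon with the hydrogen.

Each reaction energy is taken between the separate, relaxed molecules of the two sides; all energies are electronic energies in the gas phase; the geometries come from B3LYP-D3(BJ)/def2-SVP and stay the same at both levels.

The reaction energy of this step is -70.6 kcal/mol at M06-2X/def2-TZVP, -74.8 kcal/mol at ωB97M-V/def2-TZVP: a shift of -4.2 kcal/mol.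

Within the class, over 427 counted steps, the shift has its median at -3.5 kcal/mol; -4.5 kcal/mol to -3.1 kcal/mol holds eight of ten; among those counted, this step lies inside that span.

For a further step of this class, take 3.5 kcal/mol off its reaction energy at M06-2X/def2-TZVP to estimate the one at ωB97M-V/def2-TZVP, give or take 1.0 kcal/mol, as far as that span reaches from the median; the margin is on the shift between the two levels alone, not on how accurate either level is.

Applied to this step, the rule turns -70.6 kcal/mol into -74.1 kcal/mol (less 3.5 kcal/mol); the calculation at ωB97M-V/def2-TZVP has -74.8 kcal/mol, a gap of 0.7 kcal/mol, inside the margin.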